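Question: for the addition of `[CH2-]/[N+](CC)=N/C` to `[H]/N=C/N`, giving `[H]/N=C(/N)N(C)N(C)CC`, what do the structures alone promise for the barrier and for the transition state, and what does the calculation give?

The forecaster thought at once of an addition of the dipole across a carbon-hydrogen bond. It reasoned that this bond would be strong and unpolarised, and that the carbon bearing it would be neither acidic nor especially hydridic. The forecaster argued that the nitrogen atoms on that carbon should make it a poor partner for an attacking nitrogen, so that the new nitrogen-carbon bond would form reluctantly. The alkyl groups on the dipole were expected to help the hydrogen shift slightly, but the forecaster judged that they would not remove the essential difficulty. A high barrier was therefore expected. The forecaster pictured a ring of five reacting atoms that would force the hydrogen to be shared between its two carbons while the nitrogen remained at a distance. Both bonds to the hydrogen should thus be stretched to roughly equal lengths, and the transition state was expected to be central.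

Now the structures themselves. The labelled reaction is `CC/[N+:4](=[N:2]\C)[CH2-:8].[H]/N=[CH:1]/N>>[H]/N=[C:1](/N)[N:2](C)[N:4](CC)[CH3:8]`. In the reactants, H1 is bonded to C1, and the dipole carries a formal negative charge on C8 and a formal positive charge on N4. In the product, the former H1 is bonded to C8 and C1 is bonded to N2. Between these pictures C8-H1 forms, N2-C1 forms and C1-H1 breaks. The atoms C1, H1, C8, N4 and N2 make up the ring of five at the saddle point.

How are the three changing bonds placed in that ring? The calculation gives C8-H1 at 1.39 Å and N2-C1 at 2.15 Å and C1-H1 at 1.38 Å at the transition state. A word on terms: by bond order is meant the Wiberg bond order in the IAO basis, by charge the IAO charge, at B3LYP-D3(BJ)/def2-SVP on the data set's geometries. On the hydrogen's two bonds, the calculation gives C8-H1 with a bond order of 0.47 at the transition state and C1-H1 with a bond order of 0.46. On the two forming bonds: the bond order of C8-H1 at the transition state, 0.47, is larger than that of N2-C1, 0.36. Within the dipole the calculation gives C8-N4 with a bond order of 1.21 at the transition state and N2-N4 with a bond order of 1.24. On how much each has changed: C8-H1 stands at 50% of its change in bond order, N2-C1 stands at 35% of its change in bond order, and C1-H1 stands at 49% of its change in bond order. For the three as a group: on average the three forming and breaking bonds stand at 45% of their change in bond order. The charges at the two ends of the dipole come out as -0.27 e on C8 and -0.27 e on N2.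

How high is the saddle point? A convention is needed for that: unless something else is named, an energy here is an electronic energy at B3LYP-D3/TZVP in the gas phase, and a barrier is counted from the separate reactants, each as the data set optimised it on its own. The saddle point and the energies, at B3LYP-D3/TZVP, come from the RGD1 data set, which assigned the saddle point to this reaction with a trained classifier and reports no path followed from it at a DFT level; ours, on the data set's geometries, are the bond orders and charges, at B3LYP-D3(BJ)/def2-SVP. For the forward direction the calculation gives a 28.0 kcal/mol barrier in electronic energy at B3LYP-D3/TZVP in the gas phase (above the separate reactants, each as the data set optimised it on its own). For the whole step it gives a -42.6 kcal/mol reaction energy in electronic energy at B3LYP-D3/TZVP in the gas phase (between the molecules of the two sides, each as the data set optimised it on its own). For the way back it gives a reverse barrier in electronic energy at B3LYP-D3/TZVP in the gas phase (above the product as the data set optimised it on its own) that comes to 70.6 kcal/mol.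

The verdicts, item by item. On the barrier: the blind forecast of 33.0 kcal/mol for the barrier in electronic energy at B3LYP-D3/TZVP in the gas phase (above the separate reactants, each as the data set optimised it on its own) was 5.0 kcal/mol too high. On the forming bond to hydrogen: the blind forecast of 1.40 Å for C8-H1 at the transition state was 0.01 Å too long, which counts as a hit. On the breaking bond to hydrogen: the forecast of 1.38 Å for C1-H1 was exactly right, which counts as a hit. On the position of the transition state: the blind forecast that the transition state would be central holds: this is a central transition state.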